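Question: in `CC[C@:8]1(c2c(F)c(F)c(F)c(F)c2F)[CH2:1][C:4](=O)[O:9]1>>CC[C:8](c1c(F)c(F)c(F)c(F)c1F)=[CH2:1].O=[C:4]=[O:9]`, which bonds between the labelled atoms have to be made and broken, and what sits at each reacting atom?

The step drawn here, read from left to right, is a loss of carbon dioxide from a beta-lactone ([2+2] cycloreversion to an alkene).

Two bonds have to break, C1-C4 and C8-O9, and no new bond is drawn between atoms that are unbonded in the reactant. C1-C8 rises to a double bond in `C=C(CC)c1c(F)c(F)c(F)c(F)c1F`, and O9-C4 rises to a double bond in `O=C=O`.

The reactant `CC[C@:8]1(c2c(F)c(F)c(F)c(F)c2F)[CH2:1][C:4](=O)[O:9]1` holds a ring of four atoms: C8, C1, C4 and O9. C8 carries an ethyl group and a pentafluorophenyl group beside its ring bonds to C1 and O9, and it is drawn as a stereocentre. The phenyl ring of that group has fluorine on all five of its free carbons, including both carbons next to the one bonded to C8. C1 is a methylene carbon with two hydrogens, set between C8 and C4. C4 is a carbonyl carbon: an oxygen outside the ring is double-bonded to it, and its single bond to O9 closes the ring. O9 is the ring oxygen, with C8 and C4 as its two neighbours.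

In the alkene, C1 is the terminal methylene end, and C8 is no longer a stereocentre. In the second product, C4 is bonded to two oxygens, O9 and the carbonyl oxygen of the reactant, each by a double bond.

Every structure stays as optimised in the gas phase; a solvent model changes the energy alone; the level is B3LYP-D3(BJ)/def2-SVP throughout, and the kind of energy is electronic; as its zero a barrier has the reactant at its lowest located minimum.

This step has a barrier of 34.5 kcal/mol in the gas phase and one of 32.2 kcal/mol in a conductor-like polarizable continuum model of toluene, and the shift is -2.3 kcal/mol.

Looking at all 172 counted steps of this class, a median shift of -2.1 kcal/mol is found, and a span of -3.5 kcal/mol to -0.3 kcal/mol for eight of ten; this step, itself counted, lies within that span.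

Should a further step of the class come up, the barrier in the gas phase less 2.1 kcal/mol serves as the estimate of the one in the conductor-like model of toluene, the margin being 1.8 kcal/mol, the farthest that the span runs from its median; the margin takes up the spread of the shift: how near a continuum model comes to a real solvent is another matter; at 1.8 kcal/mol the margin is over half of the median's 2.1 kcal/mol: the rule says which way the barrier shifts rather than how far.

On the present step 34.5 kcal/mol less 2.1 kcal/mol comes out at 32.4 kcal/mol; in the conductor-like model of toluene the calculation finds 32.2 kcal/mol, and that leaves 0.2 kcal/mol, inside the margin; without the 2.1 kcal/mol of the rule the gap is 2.3 kcal/mol. This step's gas-phase barrier is better taken from ωB97M-V/def2-TZVP, which on the same geometries gives 42.0 kcal/mol.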